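Student: What happens, bond by bond, along the path of `CC[C:4](C)=[N+:6]=[N-:7].c1coc([C:2]#[CH:9])n1>>CC[C@:4]1(C)[N:6]=[N:7][C:2](c2ncco2)=[CH:9]1`?

Tutor: Let us start with the bonds that have to be made and broken. Two bonds form, C4-C9 and N7-C2. C4 is the diazo carbon, the one that carries the methyl group and the ethyl group, and N7 is the outer nitrogen of the diazo group, bound only to N6. On the other partner, C9 is the alkyne carbon that bears the hydrogen, and C2 is the alkyne carbon joined to the ring with the oxygen and the nitrogen in it. Each new bond joins one end of the chain of C4, N6 and N7 to one end of the alkyne. As for the bonds that are lost, C4-N6 drops to a single bond, and C9-C2 is drawn triple on the left and double on the right. The product holds a five-membered ring. Its members are C4, N6, N7, C2 and C9. C4 has four neighbours in the product: the methyl group, the ethyl group, N6 and C9. The formal charges on N6 and N7 are gone from the drawing on the right.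

The step drawn here, read from left to right, is a 1,3-dipolar cycloaddition of a diazo compound to an alkyne.

We will walk the path from the reactant end to the product end, and take each question as we reach it. Any number needs its convention, and here it is: unless something else is named, barriers are counted from the complex of the two partners and given in electronic energy, in the gas phase, at B3LYP-D3(BJ)/def2-SVP. For the bonds, bond orders are Wiberg bond orders in the IAO basis. The path runs in one stage.

Where does the transition state lie? 28% of the stretch of the path in which the bonds change lies before the transition state. At that place, look at the distances C4-C9 and N7-C2: at 28% of the stretch of the path in which the bonds change, the electronic energy at B3LYP-D3(BJ)/def2-SVP in the gas phase is 13.7 kcal/mol above the complex of the two partners, with C4-C9 at 2.17 Å (bond order 0.32), N7-C2 at 2.53 Å (0.17).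

How high does the transition state stand? In the calculation, the answer is a barrier of 13.7 kcal/mol above the complex of the two partners, in electronic energy at B3LYP-D3(BJ)/def2-SVP in the gas phase, with a barrier of 14.9 kcal/mol above the complex of the two partners, in electronic energy at ωB97M-V/def2-TZVP//B3LYP-D3(BJ)/def2-SVP in the gas phase beside it.

How far have the bond changes come at that saddle point? Judged by how far the bond changes have come at the transition state, 24% on average (under 40% early, over 60% late), the transition state is early; the per cent of the stretch says where it lies on the way, which is another measure.

Do the two new bonds change together, or one after the other? Along the path N7-C2 lags behind C4-C9. Each bond has its own mark on the stretch: C4-C9 has made half of its change by 38% of the stretch of the path in which the bonds change, and N7-C2 has made half of its change by 64% of that stretch.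

Now go on along the path and look at C4 with C9 and N7 with C2 once more: at 96% of the stretch of the path in which the bonds change, the electronic energy at B3LYP-D3(BJ)/def2-SVP in the gas phase is 36.3 kcal/mol below the complex of the two partners, with C4-C9 at 1.53 Å (bond order 0.98), N7-C2 at 1.59 Å (0.93).

Note that the point at 96% of that stretch is not the path's end: its energy stands 14.7 kcal/mol above the minimum at the product end of the path. The calculation gives a -51.0 kcal/mol reaction energy between the minima at the two ends of the path, in electronic energy at B3LYP-D3(BJ)/def2-SVP in the gas phase.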